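Start with what the drawing shows. `[H]/N=[C:4]1/C(=C)C[C:8]1=O` is a ring of four carbons. C4 carries the imine nitrogen, with its hydrogen, outside the ring. C8 carries the carbonyl oxygen. These two carbons are direct neighbours, joined by a single bond. On the other side of C4 sits a ring carbon bearing an exocyclic methylene group, and one ring methylene links that carbon back to C8. The partner `[CH2:2]=[CH2:3]` is plain ethylene, with nothing but hydrogens on C2 and C3.

What has to happen to reach `[H]/N=[C:4]1/C(=C)C[C:8](=O)[CH2:3][CH2:2]1`? The ethylene unit is inserted between the two functionalised carbons. C3-C8 forms and C2-C4 forms. C8-C4 breaks. C3-C2 drops to a single bond. The product is a six-membered carbocycle in which imine, carbonyl and exocyclic methylene are all kept. At the saddle point the reacting atoms C2, C3, C8 and C4 form a ring of four atoms.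

A sceptic asks next what a barrier for this step refers to. A convention comes in front of any number: energies are given in electronic energy at B3LYP-D3(BJ)/def2-SVP in the gas phase, unless something else is named, and a barrier is counted from the separated molecules. The saddle point and the minima on both sides were optimised at that level, and every other level named below is a single point on those structures.

How high is the climb at the geometry's own level? The calculation finds a barrier of 47.8 kcal/mol in electronic energy above the separated molecules at B3LYP-D3(BJ)/def2-SVP in the gas phase.

What does the dispersion term contribute to that figure? Leaving it out yields a barrier of 54.2 kcal/mol in electronic energy above the separated molecules at B3LYP/def2-SVP//B3LYP-D3(BJ)/def2-SVP in the gas phase. Stated as a shift, at B3LYP-D3(BJ)/def2-SVP, in electronic energy, the D3(BJ) dispersion term lowers the barrier, counted from the separated molecules, by 6.5 kcal/mol.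

What does the next level say for the same optimised structures? The single points there give a barrier of 48.3 kcal/mol in electronic energy above the separated molecules at M06-2X/def2-TZVP//B3LYP-D3(BJ)/def2-SVP in the gas phase. Set against the geometry's own level, in electronic energy in the gas phase, the change from B3LYP-D3(BJ)/def2-SVP to M06-2X/def2-TZVP//B3LYP-D3(BJ)/def2-SVP moves the barrier, counted from the separated molecules, by 0.5 kcal/mol, which counts as about the same.

One level remains to be asked. Its single points put the step at a barrier of 50.4 kcal/mol in electronic energy above the separated molecules at ωB97M-V/def2-TZVP//B3LYP-D3(BJ)/def2-SVP in the gas phase. As for its shift, in electronic energy in the gas phase, the change from B3LYP-D3(BJ)/def2-SVP to ωB97M-V/def2-TZVP//B3LYP-D3(BJ)/def2-SVP raises the barrier, counted from the separated molecules, by 2.6 kcal/mol.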